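`[CH2:7]=[S+:1][O-:2].C/[CH:8]=[CH:9]\c1cc(F)cc(F)c1>>C[C@H:8]1[CH2:7][S:1][O:2][C@H:9]1c1cc(F)cc(F)c1`

`[CH2:7]=[S+:1][O-:2].C/[CH:8]=[CH:9]\CO>>C[C@H:8]1[CH2:7][S:1][O:2][C@H:9]1CO`

As drawn, from left to right, either reaction is a 1,3-dipolar cycloaddition of a sulfine (a thiocarbonyl oxide) to an alkene.

The single change between the two structures is the group on C9: a 3,5-difluorophenyl group in the 3,5-difluorophenyl member, a hydroxymethyl group in the hydroxymethyl member. The dipole is the same molecule in both reactions, a sulfine in which S1 carries the methylene carbon C7 and the oxygen O2, with a formal positive charge on S1 and a formal negative charge on O2. The alkene has its double bond between C8 and C9, and C8 bears a methyl group. In both members two bonds form: C7-C8 joins the methylene end of the sulfine to the alkene carbon bearing the methyl group, and O2-C9 joins the oxygen to the other alkene carbon. No bond breaks as drawn. C7-S1 drops to a single bond, and C8-C9 drops to a single bond. The varied group stands directly on C9, an atom that gains a bond. In the 3,5-difluorophenyl member, C9 is bonded to a carbon of a benzene ring with fluorine atoms at both meta positions; in the hydroxymethyl member, C9 is bonded to a methylene carbon bearing a hydroxyl group. Each product is a neutral five-membered ring of S1, O2, C9, C8 and C7, with the methyl group on C8 and the varied group on C9.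

Either member's barrier starts from the separated molecules; gaps of 1.0 kcal/mol or less are left uncalled; no structure is optimised anew for either level: the geometries are those of B3LYP-D3(BJ)/def2-SVP; every barrier below is an electronic energy in the gas phase. Each member's transition state is the exo one; the endo paths are not compared here. At B3LYP-D3(BJ)/def2-SVP, the 3,5-difluorophenyl member has a barrier of 10.1 kcal/mol and the hydroxymethyl member one of 4.0 kcal/mol; the gap is 6.1 kcal/mol, and the lower barrier is the hydroxymethyl member's. The barriers at ωB97M-V/def2-TZVP are 21.7 kcal/mol for the 3,5-difluorophenyl member and 15.2 kcal/mol for the hydroxymethyl member: the two lie 6.5 kcal/mol apart, and the hydroxymethyl member has the lower barrier. The 3,5-difluorophenyl member's barrier moves by +11.6 kcal/mol from B3LYP-D3(BJ)/def2-SVP to ωB97M-V/def2-TZVP, the hydroxymethyl member's by +11.2 kcal/mol; taken as the hydroxymethyl member's barrier less the 3,5-difluorophenyl member's, the gap is -6.1 kcal/mol at B3LYP-D3(BJ)/def2-SVP and -6.5 kcal/mol at ωB97M-V/def2-TZVP, a move of 0.4 kcal/mol. Over 457 counted pairs, made of 357 reactions of this class, a barrier's move has a median size of 11.6 kcal/mol, a gap's move one of 0.7 kcal/mol, and eight of ten gaps move by no more than 1.2 kcal/mol; of the 309 pairs whose gap is called at B3LYP-D3(BJ)/def2-SVP, the order at ωB97M-V/def2-TZVP is the same in 261, the reverse in none and too close to call in 48; this pair is among those counted. Where a further pair of the class comes in, the gap at ωB97M-V/def2-TZVP is estimated as the gap at B3LYP-D3(BJ)/def2-SVP, plus or minus 1.2 kcal/mol in eight cases of ten; the barriers themselves move at least twice as far: 11.6 kcal/mol in the median against 0.7 kcal/mol; what is counted is what the change of level does to a pair's gap, not the error of either level. With 0.4 kcal/mol, the move of this pair's gap lies within the allowance of 1.2 kcal/mol; the pair's order holds: the hydroxymethyl member has the lower barrier at B3LYP-D3(BJ)/def2-SVP and at ωB97M-V/def2-TZVP.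

How often such an estimate holds was counted on some computed cases of the class; for further cases it may hold less often.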